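Groups first, on `CC(C)(C)O[C@H:1]1[C:2](C)=[C:7](C)[C:3]1=O>>CC(C)(C)O/[CH:1]=[C:2](\C)[C:7](C)=[C:3]=O`. C1 carries a tert-butoxy group, attached through its oxygen, and one hydrogen, and it is a stereocentre. C1 sits right beside the carbonyl carbon C3 on one side and beside C2 on the other. C2 and C7 are the two alkene carbons of the ring, each with a methyl group. C7 closes the ring back to C3. So the reactant is a four-membered ring holding a ketone and a carbon-carbon double bond.

Now the right-hand side. The ring is gone, and the four carbons form an open chain in the order C1, C2, C7, C3, with the oxygen on C3 at its end. C3-C1 breaks. That is the one bond lost as drawn, and no bond forms between atoms that were apart. Everything else is a shift of double bonds along the same four carbons: C2-C1 rises to a double bond, C7-C2 drops to a single bond, and C3-C7 rises to a double bond.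

C3 stays double-bonded to its oxygen, so it ends up with two double bonds, one to oxygen and one to C7: a ketene unit. C1 keeps its hydrogen and its tert-butoxy group, but as a double-bond carbon it is no longer a stereocentre. The C2-C1 double bond has a defined geometry as drawn: the ether oxygen on C1 stands cis to the methyl group on C2 and trans to C7. How high is the saddle point between the ring and the open chain?

Energies are electronic, at B3LYP-D3(BJ)/def2-SVP; the barrier is counted from the minimum at the reactant end of the path; each number in a solvent rests on single points at the gas-phase geometries and is set against the gas phase; 0.5 kcal/mol or less counts as about the same.

In the calculation, the opening has a barrier of 23.6 kcal/mol in the gas phase.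

With the conductor-like model, acetonitrile raises the barrier by 1.4 kcal/mol; toluene raises it by 0.8 kcal/mol.

With SMD, acetonitrile raises the barrier by 1.7 kcal/mol; toluene raises it by 1.1 kcal/mol.

The conductor-like model and SMD lie within 0.5 kcal/mol of each other in the barrier, for each solvent.

By charge is meant the IAO charge.

The labelled atoms are C1, the ring carbon with the tert-butoxy group, C2 and C7, the two alkene carbons with their methyl groups, and C3, the carbonyl carbon; at them C3-C1 breaks, C3-C7 rises to a double bond, C2-C1 rises to a double bond and C7-C2 drops to a single bond.

At the transition state the labelled atoms bear about as much charge, signs aside, as at the reactant end of the path.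

In every 100 steps computed alike whose labelled atoms bear about as much charge, signs aside, at the transition state, acetonitrile in the conductor-like model lowers the barrier in 51, raises it in 16 and leaves it about the same in 33: this step belongs to the 16 with the higher barrier; in SMD acetonitrile raises this step's barrier.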